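Bonds first, on the reaction as drawn: `C/[N:6]=[C:1](\c1ccc(OC(F)(F)F)cc1)[N:7]=[N+:9]=[N-:2]>>C[n:6]1[c:1](-c2ccc(OC(F)(F)F)cc2)[n:7][n:9][n:2]1`. One new bond has to be made, N6-N2, and no bond has to be broken outright. The rest is a reshuffling of bond orders along a chain of five atoms. N6 is the imine nitrogen: it carries the methyl group and is doubly bonded to C1. C1 carries the aryl ring with the trifluoromethoxy group in its para position, and it is singly bonded to N7, the start of the azide. The azide runs N7, N9, N2, with a formal plus charge on N9 and a formal minus charge on N2. As drawn, the methyl group stands on the same side of N6-C1 as the aryl ring, so the azide lies across the double bond from the methyl group. N6 and N2 are the two ends of the chain. N6-N2 forms, and the atoms N6, C1, N7, N9 and N2 close into a five-membered ring, a tetrazole. Written with localised bonds, N6-C1 and N7-N9 drop to single bonds and C1-N7 rises to a double bond in the product. The double bond at C1 has thus moved from the N6 side to the N7 side. The formal charges on N9 and N2 are gone, and the product as drawn is neutral at every atom. The aryl ring and its trifluoromethoxy group stand on C1 in reactant and product alike. Nothing is lost and nothing is added: reactant and product are isomers, so the whole change is one of connections within a single molecule. Anyone planning this ring closure wants to know how high its barrier stands.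

No structure was relaxed in a solvent: each number there rests on single points at the gas-phase geometries and is set against the gas phase; energies are electronic, at B3LYP-D3(BJ)/def2-SVP, the barrier counted from the minimum at the reactant end of the path; 0.5 kcal/mol or less counts as about the same. For this closure of N6 onto N2, the calculation finds a barrier of 13.0 kcal/mol in the gas phase. For acetonitrile, the conductor-like model lowers the barrier by 0.6 kcal/mol; SMD lowers it by 1.2 kcal/mol. For toluene, the conductor-like model lowers the barrier by 0.3 kcal/mol; SMD lowers it by 0.9 kcal/mol: the first counts as about the same as in the gas phase. Acetonitrile and toluene leave the barrier about where the other does, 0.3 kcal/mol apart, both in the conductor-like model. By charge is meant the IAO charge. The labelled atoms are the imine nitrogen N6, its carbon C1 and the three azide nitrogens N7, N9 and N2, and the bonds that change at them are N6-N2, C1-N7, N6-C1, N7-N9 and N9-N2. At the transition state the labelled atoms bear 0.24 e less charge, signs aside, than at the reactant end of the path. Of every 100 steps computed alike whose labelled atoms bear over 0.10 e less charge, signs aside, at the transition state, acetonitrile in the conductor-like model lowers the barrier in 31, leaves it about the same in 35 and raises it in 34: this step is one of the 31 with the lower barrier; in SMD acetonitrile lowers this step's barrier.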